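Which bonds change in `C[C:6](=O)[O:8]/[CH:5]=[N:1]/c1ccc(C(F)(F)F)cc1>>C[C:6](=O)[N:1](c1ccc(C(F)(F)F)cc1)[CH:5]=[O:8]`, and what do two kinds of calculation give for the barrier of this step?

The step drawn here, read from left to right, is a Mumm rearrangement.

N1-C6 has to form and O8-C6 has to break; C5-O8 rises to a double bond and C5-N1 drops to a single bond. The reactant is one molecule, and the product holds the same atoms, so the step needs no second partner. The reacting chain runs from C6 through O8 and C5 to N1. C6 is the carbon of an acetyl group: it bears a methyl group and a carbonyl oxygen, and its third bond goes to O8. O8 has two single bonds, one to C6 and one to C5. C5 is a carbon with one hydrogen, a single bond to O8 and a double bond to N1. N1 has that double bond and one single bond to a benzene ring, and it bears no acyl group. The ring is six-membered and carries a trifluoromethyl group in the position para to N1. No bond of the ring or of that group changes, and the methyl group and carbonyl oxygen on C6 and the hydrogen on C5 stay bonded as drawn. In the product the new N1-C6 bond holds the acetyl group on N1, and C5 with its hydrogen is a formyl group, with O8 as its carbonyl oxygen. N1 now bears three carbon substituents: the acetyl carbon C6, the formyl carbon C5 and the ring.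

The geometries come from B3LYP-D3(BJ)/def2-SVP; the barriers, electronic energies in the gas phase, count from the reactant at its lowest located minimum. The barrier of this step: 24.5 kcal/mol at B3LYP/def2-SVP; 22.5 kcal/mol at B3LYP-D3(BJ)/def2-SVP; the move, -2.0 kcal/mol. In its class, 52 steps computed alike, the same change comes to -0.9 kcal/mol in the median and to between -1.8 kcal/mol and +0.3 kcal/mol in eight of ten: this step lies under the lower end of that span. In eight of ten or more of these steps the class's median, added to the barrier at B3LYP/def2-SVP, gave the barrier at B3LYP-D3(BJ)/def2-SVP to within 1.2 kcal/mol: on a next step of the class computed alike allow for that much. For this step too the sum came within the allowance: 23.6 kcal/mol, 1.1 kcal/mol from its barrier at B3LYP-D3(BJ)/def2-SVP; that allowance is the span's longer side: a step can lie beyond the nearer end of the span and within the allowance; without the median added the miss is 2.0 kcal/mol; this step is one of the 52 steps counted.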